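In `CC(=O)[N-:1][N+:8](C)=[CH2:7]` the anionic nitrogen N1 carries an acetyl group and is bonded to the cationic nitrogen N8, which bears a methyl group and is doubly bonded to the methylene carbon C7. In `COC(=O)O[CH:2]=[CH2:5]` the alkene carbon C2 carries the oxygen of a methyl carbonate group, and C5 is an unsubstituted methylene end. On the way to `COC(=O)O[C@H:2]1[CH2:7][N:8](C)[N:1](C(C)=O)[CH2:5]1` the bonds C7-C2 and N1-C5 form. The bond C7-N8 drops to a single bond, and C2-C5 drops to a single bond as well. The product holds a five-membered ring with two adjacent nitrogen atoms, and the formal charges are gone.

The forecaster reasoned that the acetyl group spreads the negative charge of N1 and makes the three-atom unit less reactive, so that the barrier should go up somewhat. It reasoned also that this unit is already bent toward the needed geometry and that the alkene is unhindered, so the barrier was expected to stay moderate. For the reaction energy, the forecaster argued that two pi bonds are traded for two sigma bonds and that the charge separation disappears, so a strong release of energy was expected. The forecaster thought that part of this gain would be given back through lost delocalisation at N1 and the closing of the ring.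

As a convention for all energies, barriers are counted from the separated molecules; unless something else is named they are given in electronic energy, in the gas phase, at ωB97M-V/def2-TZVP//B3LYP-D3(BJ)/def2-SVP. The saddle point, of endo shape, lies at an 11.9 kcal/mol barrier in electronic energy above the separated molecules at ωB97M-V/def2-TZVP//B3LYP-D3(BJ)/def2-SVP in the gas phase. Concerning this height, the blind forecast of 14.0 kcal/mol for the barrier in electronic energy above the separated molecules at ωB97M-V/def2-TZVP//B3LYP-D3(BJ)/def2-SVP in the gas phase lies 2.1 kcal/mol over the calculated value. Ring closure comes with a reaction energy in electronic energy between the separate, relaxed molecules of the two sides at ωB97M-V/def2-TZVP//B3LYP-D3(BJ)/def2-SVP in the gas phase that comes to -50.8 kcal/mol. The blind forecast of -33.0 kcal/mol for the reaction energy in electronic energy between the separate, relaxed molecules of the two sides at ωB97M-V/def2-TZVP//B3LYP-D3(BJ)/def2-SVP in the gas phase lies 17.8 kcal/mol over the calculated value.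

The same saddle point can be quoted in further kinds of energy. As the opening correction, going from electronic energy to electronic energy with zero-point energy at B3LYP-D3(BJ)/def2-SVP in the gas phase raises the barrier, counted from the separated molecules, by 1.3 kcal/mol. The enthalpy of activation is the difference in enthalpy between the transition state and the starting molecules, that is, electronic energy with zero-point and thermal terms. For this quantity, going from electronic energy to enthalpy at B3LYP-D3(BJ)/def2-SVP in the gas phase moves the barrier, counted from the separated molecules, by 0.7 kcal/mol, which counts as about the same. On the free-energy scale, going from electronic energy to free energy (harmonic, 1 atm) at B3LYP-D3(BJ)/def2-SVP in the gas phase raises the barrier, counted from the separated molecules, by 14.7 kcal/mol. With the other treatment of the low modes, the calculation finds a 27.3 kcal/mol barrier in free energy (low modes after Grimme, 1 atm) above the separated molecules at ωB97M-V/def2-TZVP//B3LYP-D3(BJ)/def2-SVP in the gas phase. The change of standard state leaves a 25.4 kcal/mol barrier in free energy (low modes after Grimme, 1 M) above the separated molecules at ωB97M-V/def2-TZVP//B3LYP-D3(BJ)/def2-SVP in the gas phase.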